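Looking at `C[N+:5](C)([CH3:6])/C=[C-:7]/N`, the forecaster thought of a methyl group hopping from a positively charged nitrogen to a negatively charged carbon. As drawn, N5 carries four carbon substituents and the formal plus charge, and C7 carries the formal minus charge and an amino group. One carbon stands between N5 and C7. The product `[CH3:6]/[C:7](N)=C\[N:5](C)C` is neutral as drawn. Two bonds change: C6-N5 breaks and C6-C7 forms. The reacting atoms close a ring of four atoms at the transition state.

Now the reasoning toward the barrier. The forecaster reasoned that a methyl group could not bind both ends well at once, so that bonding at the saddle point would be weak. It reasoned that a constrained four-centre shift should carry an intrinsic cost of its own. Against that, the forecaster argued that the charged reactant should be high in energy, and that the ammonium nitrogen should let go of the methyl group easily. The forecaster concluded that the barrier should come out below that of a neutral alkyl shift of the same kind.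

On the look of the transition state, the forecaster expected the collapse of the charges to release much energy, so that the saddle point should not come late. It reasoned also that the methyl group would have to loosen from N5 before C7 could take hold, so that the saddle point should not come early either. The forecaster pictured a stretched bond to nitrogen and a still long bond to carbon.

Then the calculation, geometry to begin with. The starting minimum has a C6-N5 distance of 1.50 Å at the reactant end of the path, and the final minimum has a C6-C7 distance of 1.50 Å at the product end of the path. The saddle point shows 2.35 Å for C6-C7 and 2.03 Å for C6-N5 at the transition state. For what comes next, the charges are IAO charges and the bond orders are of Wiberg's kind, in the IAO basis, at B3LYP-D3(BJ)/def2-SVP. The calculation gives a C6-C7 bond order of 0.45 at the transition state and a C6-N5 bond order of 0.45. As a measure of progress, on average the two forming and breaking bonds stand at 48% of their change in bond order. Along the path the bonds change in one stage.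

For the energies a convention is needed: unless something else is named, an energy here is an electronic energy at ωB97M-V/def2-TZVP on geometries from B3LYP-D3(BJ)/def2-SVP in the gas phase, and a barrier is counted from the minimum at the reactant end of the path. The calculation gives a barrier of 41.6 kcal/mol in electronic energy above the minimum at the reactant end of the path at ωB97M-V/def2-TZVP//B3LYP-D3(BJ)/def2-SVP in the gas phase. Across the whole step it gives a reaction energy of -61.9 kcal/mol in electronic energy between the minima at the two ends of the path at ωB97M-V/def2-TZVP//B3LYP-D3(BJ)/def2-SVP in the gas phase.

Verdicts, item by item, for my own calibration. On the barrier: the blind forecast of 33.0 kcal/mol for the barrier in electronic energy above the minimum at the reactant end of the path at ωB97M-V/def2-TZVP//B3LYP-D3(BJ)/def2-SVP in the gas phase came out 8.6 kcal/mol too low. On the place of the saddle point: the blind forecast that the transition state would be central holds: this is a central transition state. On the forming bond: the blind forecast of 2.25 Å for C6-C7 at the transition state came out 0.10 Å too short, which counts as a hit. On the breaking bond: the forecast of 2.00 Å for C6-N5 came out 0.03 Å too short, which counts as a hit.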